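Both reactions take the same aldehyde, `O=CC(F)F`, and both join it to a diene at the same atoms, as the bromo member shows: `Br[C:4]([CH:3]=[CH2:1])=[CH2:8].FC(F)[CH:5]=[O:2]>>FC(F)[C@@H:5]1[CH2:1][CH:3]=[C:4](Br)[CH2:8][O:2]1`. C1-C5 forms and C8-O2 forms, closing a six-membered ring. C5-O2 drops to a single bond, C1-C3 drops to a single bond, C4-C8 drops to a single bond, and C3-C4 rises to a double bond.

One thing is changed: the fluoro member starts from `[CH2:1]=[CH:3][C:4](=[CH2:8])F`, with fluorine where the bromo member has bromine. That group stands on C4. C4 takes up no new bond to either atom of the aldehyde, but it is bonded to C8, and C8 is a reacting atom.

What has to be known now? Does the swap touch the barrier at all, and if it does, where in the transition state does a difference appear: at C8-O2, at C1-C5, or in the charges? Numbers have to answer that. Here the level is ωB97M-V/def2-TZVP//B3LYP-D3(BJ)/def2-SVP in the gas phase, energies are told in electronic energy and a barrier is measured from the separated molecules, save where something else is named. From the bromo member to the fluoro member the barrier in electronic energy above the separated molecules at ωB97M-V/def2-TZVP//B3LYP-D3(BJ)/def2-SVP in the gas phase goes up by 2.0 kcal/mol, from 21.3 kcal/mol to 23.3 kcal/mol.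

Now for the structure at the top of each barrier. The bromo member's transition state is exo, with the reacting atoms in a ring of six atoms; the fluoro member's is exo, with the reacting atoms in a ring of six atoms. Bond orders are Wiberg bond orders in the IAO basis and charges are IAO charges, at B3LYP-D3(BJ)/def2-SVP.

The halogen stands next to C8. The bond to question next is C8-O2, then C1-C5 at the other end of the diene. How far has each come in either member, and what charges sit on the atoms they join? The two members are about the same in the share of its change in bond order that C1-C5 has made, the share of its change in bond order that C8-O2 has made, the charge on C1, the charge on C5 and the charge on O2, all at the transition state. That leaves C8 itself, the atom beside the halogen. What charge does it carry? The charge on C8 at the transition state of the fluoro member, -0.17 e, is more negative than that at the transition state of the bromo member, -0.14 e.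

A sceptic also wants the end of the path. The products are `FC(F)[C@@H:5]1[CH2:1][CH:3]=[C:4](Br)[CH2:8][O:2]1` and `F[C:4]1=[CH:3][CH2:1][C@H:5](C(F)F)[O:2][CH2:8]1`, each with its halogen on C4 of the ring double bond. What energy separates each from its starting molecules? The reaction energy in electronic energy between the separate, relaxed molecules of the two sides at ωB97M-V/def2-TZVP//B3LYP-D3(BJ)/def2-SVP in the gas phase for the fluoro member, -32.2 kcal/mol, is higher than that for the bromo member, -34.6 kcal/mol.

One doubt remains: how far does the effect on the barrier hang on the level of theory? The barrier in electronic energy above the separated molecules at B3LYP-D3(BJ)/def2-SVP in the gas phase for the bromo member, 14.4 kcal/mol, is lower than that for the fluoro member, 16.3 kcal/mol.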